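How far off is a forecast of a transition state made from the structures alone?

Let us begin with what the forecaster had in front of it. It saw the structures, the bonds that change, the level and the medium, and it saw no number of the calculation. The step as drawn is `C[C:5](C)=[CH:3][CH:4]=[O:1].c1coc([CH:8]=[CH2:2])c1>>C[C:5]1(C)[CH:3]=[CH:4][O:1][CH2:2][C@H:8]1c1ccco1`.

The step drawn here, read from left to right, is a hetero-Diels-Alder reaction of a heterodiene with an alkene.

Partner A is `C[C:5](C)=[CH:3][CH:4]=[O:1]`, which bears O1, C3, C4 and C5, and partner B is `[CH2:2]=[CH:8]c1ccco1`, which bears C2 and C8. Read the drawing atom by atom. C5 carries two methyl groups, C8 carries the furan ring, C2 is the methylene end of the vinyl group, and O1 is the carbonyl oxygen on C4. Two bonds form, C5-C8 and O1-C2, and they close the six-membered ring of the product. C3-C4 rises to a double bond, while C5-C3, C4-O1 and C8-C2 each drop to a single bond.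

The forecaster reasoned that C5-C8 would join the two atoms with the largest frontier-orbital coefficients, a premise that is probably mistaken, since the vinyl group's larger HOMO coefficient should lie on C2 and not on C8. It expected that bond to be the shorter of the two forming bonds. The forecaster thought that O1-C2 would stay long because oxygen should take little part in the accepting orbital. The forecaster concluded from its two lengths that the transition state would sit between early and late. For the barrier, the forecaster reasoned that the two methyl groups on C5 would hinder the approach. It expected the carbon-carbon bond between two substituted atoms to add to the barrier, and it expected the furan ring to give up some conjugation on the way to product.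

Now to the calculation. Along the path the bonds change in one stage. Start with the bonds themselves. The optimised saddle point has C5-C8 measuring 2.19 Å at the transition state, and the forecast of 2.15 Å for C5-C8 turned out 0.04 Å too short, which counts as a hit. The new carbon-carbon bond ends up with C5-C8 measuring 1.57 Å at the product end of the path.

On the oxygen side, the saddle point has O1-C2 measuring 1.94 Å at the transition state. The forecast of 2.55 Å for O1-C2 turned out 0.61 Å too long. The finished ring has O1-C2 measuring 1.42 Å at the product end of the path.

A word on the measures used next: bond orders are Wiberg bond orders in the IAO basis and charges are IAO charges, at B3LYP-D3(BJ)/def2-SVP. The two new bonds stand at a bond order of 0.38 for C5-C8 at the transition state and a bond order of 0.44 for O1-C2. Within partner A, the saddle point shows a bond order of 1.45 for C3-C4, a bond order of 1.33 for C5-C3 and a bond order of 1.42 for C4-O1. Within partner B, it shows a bond order of 1.37 for C8-C2. C5-C8 has made 40% of its change in bond order, and O1-C2 has made 46% of its change in bond order. On average the two forming bonds stand at 43% of their change in bond order, with a synchronicity of 0.93 at the transition state. The blind forecast that the transition state would be central holds: the saddle point is central.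

The frontier orbitals of the two partners come next. The gap from the HOMO of partner B to the LUMO of partner A at B3LYP-D3(BJ)/def2-SVP, 4.1 eV, is smaller than the gap from the HOMO of partner A to the LUMO of partner B at B3LYP-D3(BJ)/def2-SVP, 5.8 eV. Charge moves between the partners as well: partner B has given up 0.10 e of charge at the transition state, and partner A has taken up 0.10 e of charge at the transition state.

Now the energy. Energies are given in electronic energy at B3LYP-D3(BJ)/def2-TZVP//B3LYP-D3(BJ)/def2-SVP in the gas phase and a barrier is counted from the complex of the two partners, unless something else is named. Over the whole step, the calculation has a reaction energy that comes to -8.8 kcal/mol in electronic energy between the minima at the two ends of the path at B3LYP-D3(BJ)/def2-TZVP//B3LYP-D3(BJ)/def2-SVP in the gas phase. Reaching the saddle point costs the partners energy: the electronic distortion energy of partner A at B3LYP-D3(BJ)/def2-SVP in the gas phase, 22.3 kcal/mol, is larger than that of partner B, 13.2 kcal/mol. Set against that stands an electronic interaction energy of -13.3 kcal/mol between the two distorted partners at the transition state at B3LYP-D3(BJ)/def2-SVP in the gas phase.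

That leaves the height of the climb. On the geometries optimised at B3LYP-D3(BJ)/def2-SVP, the saddle point's and those of the minima on both sides, the barrier in electronic energy above the complex of the two partners in the gas phase comes to 29.0 kcal/mol at B3LYP-D3(BJ)/def2-SVP, 29.0 kcal/mol at B3LYP-D3(BJ)/6-31G(d), 31.4 kcal/mol at M06-2X/6-311+G(d,p), 34.0 kcal/mol at ωB97X-D/6-311+G(d,p) and 31.1 kcal/mol at B3LYP-D3(BJ)/def2-TZVP. The blind forecast of 27.0 kcal/mol for the barrier in electronic energy above the complex of the two partners at B3LYP-D3(BJ)/def2-TZVP//B3LYP-D3(BJ)/def2-SVP in the gas phase turned out 4.1 kcal/mol too low. This step's reaction energy is better taken from ωB97M-V/def2-TZVP, which on the same geometries gives -19.0 kcal/mol.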